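Question: for the step `O=C(Nc1cc([N+](=O)[O-])c[c:7]c1OC[CH:1]=[CH2:5])c1ccc2c(c1)C(=O)N(Cc1ccccc1)C2=O>>O=C(Nc1cc([N+](=O)[O-])c[c:7]2c1OC[C@@H:1]2[CH2:5])c1ccc2c(c1)C(=O)N(Cc1ccccc1)C2=O`, which bonds change, how long is the forming bond at the transition state, and what is the barrier?

Ring carbon C7 carries the unpaired electron and stands next to the ring carbon that bears the ether oxygen. That oxygen is joined through a methylene group to C1, the inner alkene carbon, and C5 is the terminal methylene carbon of the alkene. A nitro group stands meta to C7. The amide and the benzyl imide are attached to the ring at a further position. The bond C1-C7 forms, C5-C1 falls to a single bond, and the product carries the unpaired electron on C5. The drawing shows an attack of an aryl radical on an allyl group that makes a five-membered ring.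

The forecaster reasoned that the in-plane radical at C7 would be very reactive and poorly stabilised. It argued that trading a pi bond for a strong carbon-carbon bond should be strongly exothermic, so the transition state should be early. The forecaster thought the short tether would exact a moderate price, and it expected the nitro group to help slightly. The forecaster reasoned that freezing the side chain's rotations should add an entropy cost to the electronic barrier. The forecaster expected the forming bond to stay long, and it reasoned that the ring would pull it in slightly.

The forming bond shows C1-C7 of length 2.31 Å in the transition state and a C1-C7 distance of 1.52 Å in the path's last minimum. The blind guess of 2.30 Å for C1-C7 at the saddle point ended up 0.01 Å too short. The alkene bond shows a C5-C1 distance of 1.32 Å in the path's first minimum, a C5-C1 distance of 1.34 Å at the transition state and a C5-C1 distance of 1.48 Å at the end of the path.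

Now the energies. OrbMol v2 (a neural network potential) provided geometries and energies. Counting starts at the path's first minimum, in gas-phase free energy (Grimme's treatment of low modes, 1 atm and 298 K). The step has a barrier of 2.7 kcal/mol. The blind forecast of 6.5 kcal/mol for the barrier came out 3.8 kcal/mol too high. The step closes with a reaction energy of -33.2 kcal/mol, from one end of the path to the other. The path was followed from one initial conformer. The potential imitates ωB97M-V with def2-TZVPD.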